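`C[N@+:7](c1ccc(Cl)cc1)([CH2:3][C:5]#[CH:9])[O-:1]`

Which bonds does the step below make and break, and what stands at its reacting atoms? Nitrogen N7 bears a methyl group, a para-chlorophenyl group, the oxygen O1 and the methylene carbon C3 of a propargyl chain: `C[N@+:7](c1ccc(Cl)cc1)([CH2:3][C:5]#[CH:9])[O-:1]>>C[N:7](c1ccc(Cl)cc1)[O:1][CH:9]=[C:5]=[CH2:3]`. As drawn, from left to right, this step is a [2,3] shift of propargylamine N-oxides to O-allenyl hydroxylamines.

The reactant is an amine oxide, with a formal positive charge on N7 and a formal negative charge on O1. The four groups on N7 are all different, and N7 is a stereocentre as drawn. Along the chain, C3 bears two hydrogens and is joined to C5, and C5 is joined by a triple bond to C9, the terminal alkyne carbon, which bears one hydrogen. The product is an uncharged hydroxylamine, in which N7 has three neighbours and O1 stands between N7 and C9. Its carbons C3, C5 and C9 form an allene: C9 bears O1 and one hydrogen, C5 bears no hydrogen, and C3 is a methylene end. The new bond is C9-O1, and C3-N7 breaks. C5-C3 rises to a double bond, and C9-C5, triple in the reactant, is double in the product.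

By reaction energy is meant the difference between the reactant and the product, each at its lowest located minimum; the comparison is of electronic energies in the gas phase; the geometries come from B3LYP-D3(BJ)/def2-SVP and stay the same at both levels. At B3LYP/def2-SVP this step's reaction energy is -28.7 kcal/mol; at B3LYP-D3(BJ)/def2-SVP it is -25.7 kcal/mol: the reaction energy shifts by +3.0 kcal/mol. Within the class, over 36 counted steps, the same change of level shifts the reaction energy by +2.6 kcal/mol in the median, by +0.5 kcal/mol to +3.1 kcal/mol in eight of ten; among those counted, this step lies inside that span. As to a further step of the class, the estimate of the reaction energy at B3LYP-D3(BJ)/def2-SVP is the value at B3LYP/def2-SVP plus 2.6 kcal/mol, allowing 2.1 kcal/mol, as far as that span reaches from the median; the margin is on the shift between the two levels alone, not on how accurate either level is; 2.1 kcal/mol of margin on a median of 2.6 kcal/mol is more than half: what carries to a further step is the direction of the shift more than its size. This step by the rule: -28.7 kcal/mol plus 2.6 kcal/mol comes to -26.1 kcal/mol; the calculation at B3LYP-D3(BJ)/def2-SVP has -25.7 kcal/mol; the difference, 0.4 kcal/mol, is inside the margin; taken over unchanged, the value at B3LYP/def2-SVP would lie 3.0 kcal/mol from the one at B3LYP-D3(BJ)/def2-SVP. For steps of this kind the more reliable ωB97M-V/def2-TZVP puts the reaction energy about 6 kcal/mol higher than B3LYP-D3(BJ)/def2-SVP does, which would make it about -20 kcal/mol for this step.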